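In `C[C@@H:5]1[C:7](=O)[CH:9]=[C:3]1c1ccncc1>>C/[CH:5]=[C:3](/c1ccncc1)[CH:9]=[C:7]=O`, C5 carries a methyl group and one hydrogen and is the stereogenic carbon of the starting ketone. On one side of it stands C3, which bears a pyridine ring, joined through the carbon para to the nitrogen; on the other stands C7, the carbonyl carbon. C9 carries one hydrogen and links C7 to C3, and C9-C3 is the double bond of the four-membered all-carbon ring. One ring bond goes: C7-C5 breaks, and the ring becomes an open chain. C9-C3 drops to a single bond. C3-C5 rises to a double bond, with C5 and its methyl group at one end and C3 and its pyridine ring at the other, so the stereogenic carbon of the ketone gives way to a stereogenic double bond. C7-C9 rises to a double bond, which leaves C7 with two double bonds, one to C9 and one to its oxygen: the end of the chain is a ketene.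

The numbers of 40 reactions of our own computing, each, as drawn, an electrocyclic ring opening of a cyclobutenone to a vinylketene, stand together on a card (a summary in numbers, counted over reactions of one class) of this reaction's class; without exception they start from a 4-methylcyclobutenone with a group at position 3; the card takes, of each reaction, the path that forms the new stereogenic double bond in the (E) form. Electronic energies throughout, at ωB97M-V/def2-TZVP//B3LYP-D3(BJ)/def2-SVP in the gas phase; barriers are measured from the minimum at the reactant end of the path. Eight of ten barriers of the card lie between 28.8 kcal/mol and 32.1 kcal/mol; the median is 31.4 kcal/mol. The card's test on itself: each member is left out in turn and given the median of the others; the mean absolute error is 1.0 kcal/mol, and 78% of the estimates lie within two kcal/mol. For this reaction the estimate, the median of the other members, is 31.4 kcal/mol. This reaction's own calculation finds a barrier of 31.3 kcal/mol. The range of eight in ten of the card's barriers has this one inside it. By 0.1 kcal/mol the estimate is too high: a miss smaller than the card's mean error, 1.0 kcal/mol. At the saddle point, eight of ten of the card's reactions show C7-C5 at 2.09 Å to 2.14 Å; estimate 2.11 Å, calculation 2.10 Å.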